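`CO[c:8]1[cH:2][cH:1]o[cH:9]1.FC[CH:3]=[O:4]`

The bonds to make are C1-C3 and C9-O4, and the drawn reaction of the fluoro member carries the labels: `CO[c:8]1[cH:2][cH:1]o[cH:9]1.FC[CH:3]=[O:4]>>CO[C:8]1=[CH:2][C@@H:1]2O[C@H:9]1[O:4][C@H:3]2CF`. C1 and C9 are the two furan carbons on either side of the ring oxygen, and C3 and O4 are the carbon and the oxygen of the aldehyde. As drawn, neither of the two reacting molecules loses a bond outright, but the double bonds have to be rearranged. C3-O4 drops to a single bond. In the furan ring, C1-C2 and C8-C9 each drop to a single bond, and C2-C8 rises to a double bond. The product of this member, `CO[C:8]1=[CH:2][C@@H:1]2O[C@H:9]1[O:4][C@H:3]2CF`, shows the result: the ring oxygen stays on C1 and C9 and now bridges them, and C9 carries two oxygens, the ring oxygen and O4. In every member, the reacting atoms C1, C2, C8, C9, O4 and C3 form a ring of six atoms at the transition state.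

The furan `CO[c:8]1[cH:2][cH:1]o[cH:9]1` is the same throughout, with its methoxy group on C8. What changes is the aldehyde. C3 carries a methylene carbon, and the varied group sits on that methylene carbon, one atom away from C3. The fluoro member uses `O=CCF`, the 4-chlorophenyl member `O=CCc1ccc(Cl)cc1`, the pentafluorophenyl member `O=CCc1c(F)c(F)c(F)c(F)c1F`, the ethoxy member `CCOCC=O` and the 4-bromophenyl member `O=CCc1ccc(Br)cc1`. Sorted by the atom bound to the methylene carbon, they make three groups: fluorine in the fluoro member, oxygen in the ethoxy member, and a ring carbon in the 4-chlorophenyl, pentafluorophenyl and 4-bromophenyl members. Among those three, the 4-chlorophenyl and 4-bromophenyl rings each carry one halogen atom, opposite the point of attachment, and the pentafluorophenyl ring has fluorine on all five free positions.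

Anyone choosing among these aldehydes has three questions. How high is the climb for each one? Does the overall energy of the reaction change along with that climb? And what does the top of the climb look like from one aldehyde to the next?

The first two questions are about energies, so the ground rules come here. Unless something else is named, an energy here is an electronic energy at ωB97M-V/def2-TZVP on geometries from B3LYP-D3(BJ)/def2-SVP in the gas phase and a barrier is counted from the separated molecules. Each member's transition state is the exo one; the endo paths are not compared here.

Start with the climb itself. In rising order of the barrier in electronic energy above the separated molecules at ωB97M-V/def2-TZVP//B3LYP-D3(BJ)/def2-SVP in the gas phase: the fluoro member, 20.9 kcal/mol; the pentafluorophenyl member, 22.7 kcal/mol, and the ethoxy member, 23.3 kcal/mol, and the 4-chlorophenyl member, 23.5 kcal/mol, and the 4-bromophenyl member, 23.7 kcal/mol, about the same. The five aldehydes cover a range of 2.8 kcal/mol between the lowest and the highest value of the barrier in electronic energy above the separated molecules at ωB97M-V/def2-TZVP//B3LYP-D3(BJ)/def2-SVP in the gas phase in the series.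

Next comes the balance between the starting materials and the product, taken on its own. Does the reaction energy change from aldehyde to aldehyde alongside the barrier? In rising order of the reaction energy in electronic energy between the separate, relaxed molecules of the two sides at ωB97M-V/def2-TZVP//B3LYP-D3(BJ)/def2-SVP in the gas phase: the fluoro member, -7.5 kcal/mol; the 4-bromophenyl member, -6.2 kcal/mol, and the 4-chlorophenyl member, -5.8 kcal/mol, and the pentafluorophenyl member, -5.8 kcal/mol, and the ethoxy member, -5.4 kcal/mol, about the same.

Now for the structure at the top of the climb. Bond orders are Wiberg bond orders in the IAO basis, at B3LYP-D3(BJ)/def2-SVP. Where on the road from starting materials to product does that top lie? The transition state is central in all five members.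

How evenly do the two new bonds change on the way there? The calculation has a synchronicity of 0.75 at the transition state of the fluoro member, beside a synchronicity of 0.75 at the transition state of the 4-chlorophenyl member and a synchronicity of 0.74 at the transition state of the pentafluorophenyl member. The two remaining aldehydes give a synchronicity of 0.76 at the transition state of the ethoxy member and a synchronicity of 0.73 at the transition state of the 4-bromophenyl member.

Which of the two new bonds has come further at the top, then? Take the aldehyde with fluorine on the methylene carbon. C1-C3 is further along than C9-O4 at the transition state of the fluoro member. In figures, C1-C3 stands at 64% of its change in bond order at the transition state of the fluoro member, and C9-O4 stands at 38% of its change in bond order. The optimised structure has C1-C3 at 1.84 Å and C9-O4 at 2.06 Å.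

The chlorine on the benzene ring comes next. At the transition state of the 4-chlorophenyl member, C9-O4 is less advanced than C1-C3. The geometry there has C1-C3 at 1.85 Å and C9-O4 at 2.05 Å at the transition state of the 4-chlorophenyl member.

What about the ring with five fluorines? At the transition state of the pentafluorophenyl member, C1-C3 is further along than C9-O4, and on average the two forming bonds stand at 52% of their change in bond order at the transition state of the pentafluorophenyl member.

The ethoxy group puts oxygen on the methylene carbon. At the transition state of the ethoxy member, C9-O4 is less advanced than C1-C3, with C1-C3 at 1.84 Å and C9-O4 at 2.05 Å at the transition state of the ethoxy member.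

That leaves the bromine on the benzene ring. C1-C3 is further along than C9-O4 at the transition state of the 4-bromophenyl member, and C1-C3 stands at 66% of its change in bond order at the transition state of the 4-bromophenyl member.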